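A: `[c:8]1([c:5]([cH:2]c(cc1)[C@H](C)CC(O)=O)-[c:3]1[c:10](cc2C(CC(=O)N(c2[cH:6]1)CC)(C)C)[CH3:1])[O:7]C(F)(F)F`

B: Start at the ethyl group on the nitrogen of the six-membered lactam, which is fused to a benzene ring. Go around that ring to C10, with its methyl group, then to C3. The bond C3-C5 leads to a second benzene ring, which carries the trifluoromethoxy group and a side chain ending in a carboxylic acid.

A: What moves?

B: The motion is a turn around the bond that joins two aromatic rings, through the flat form.

A: Where do the numbers come from?

B: Geometries and energies are those of the neural network potential OrbMol v2.

A: Which groups flank the bond?

B: Next to the axis, C8 bears an ether oxygen, C2 bears a hydrogen, C10 bears a methyl group and C6 bears a hydrogen. Going through the plane brings C10 past C2 and C6 past C8.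

A: First, the blind forecast.

B: The forecaster read a biaryl with one ortho group on each ring, and reasoned that the methyl group and the oxygen group pushed the rings well out of line, with conjugation too weak to resist. It judged the drawn passage the kinder of the two flat arrangements, as the two substituents stayed on opposite edges. Methyl past H2 seemed the harder contact, bending the central bond and splaying the substituents. Oxygen past H6 seemed softer, for O7 was small and its trifluoromethyl group lay out of the way. The acid side chain, the pair of methyl groups and the lactam were set aside, and the two costs were added, less some relaxation.

A: What did the calculation find along the path?

B: At the saddle point the twist of one ring against the other comes to 3°; it is about 75° before the turn and about 65° after the turn. Where C10 passes C2, H1···H2 closes to 1.90 Å in the transition state. On the edge where C6 faces C8, the closest contact at the transition state is H6···O7 at 1.99 Å.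

A: And the forecast twist?

B: For the twist at the start the guess stood at 66°, about 9° too narrow.

A: What does the turn cost?

B: Barriers count from the starting minimum, in gas-phase electronic energy, where nothing else is named. The calculation returns a barrier of 13.4 kcal/mol in electronic energy. The path started from one initial conformer.

A: How did the forecast fare on that?

B: The forecast of 14.5 kcal/mol for the barrier in electronic energy was 1.1 kcal/mol too high.

A: And with thermal terms?

B: Adding them gives a barrier of 15.7 kcal/mol in free energy at 298 K, low modes after Grimme.

A: Where does the end lie?

B: The end lies at 0.7 kcal/mol in electronic energy against the start, which counts as level. In free energy at 298 K, the end minus the start is 0.4 kcal/mol.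

A: What do these energies rest on?

B: The potential approximates ωB97M-V/def2-TZVPD.

A: And the other passage?

B: The passage with C10 facing C8 was not computed.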